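`C[Si:4](C)(c1ccc([N+](=O)[O-])cc1)[CH2:3][C:1]#[N:7]`

Which bonds change when the silicon in this nitrile moves from carbon to nitrogen?

Two bonds are drawn as changing at silicon: Si4-N7 forms and Si4-C3 breaks. Here is the reaction as drawn, with the reacting atoms labelled: `C[Si:4](C)(c1ccc([N+](=O)[O-])cc1)[CH2:3][C:1]#[N:7]>>C[Si:4](C)(c1ccc([N+](=O)[O-])cc1)[N:7]=[C:1]=[CH2:3]`. As drawn, from left to right, this step is a 1,3 shift of silicon from carbon to nitrogen in alpha-silyl nitriles.

Read the left side atom by atom. Si4 carries two methyl groups, a benzene ring with a nitro group opposite the silicon, and C3, a methylene carbon. C3 is joined to C1, and C1 is joined to N7 by a triple bond. On the right side Si4 carries the same two methyl groups and the same ring, and its fourth bond goes to N7. C1 now stands between two double bonds, one to C3 and one to N7. So C3-C1 rises to a double bond, and C1-N7 goes from triple to double. The silicon travels between the two outer atoms of the chain of C3, C1 and N7.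

To follow this along the path, we need a common footing. The level is B3LYP-D3(BJ)/def2-SVP in the gas phase, the energies are given in electronic energy and a barrier is counted from the minimum at the reactant end of the path, unless something else is named. The charges are IAO charges and the bond orders are of Wiberg's kind, in the IAO basis.

Keep your eye on Si4 and its distances to C3 and N7. 26% of the way along the stretch of the path in which the bonds change, the electronic energy at B3LYP-D3(BJ)/def2-SVP in the gas phase lies 45.7 kcal/mol above the minimum at the reactant end of the path; Si4-N7 measures 2.56 Å (bond order 0.07), Si4-C3 measures 2.20 Å (0.51).

Where does the transition state lie? The transition state lies at 42% of the stretch of the path in which the bonds change. How far have the bond changes come there? Judged by how far the bond changes have come at the transition state, 48% on average (under 40% early, over 60% late), the transition state is central; the per cent of the stretch says where it lies on the way, which is another measure. How high is that saddle point? The climb to it comes out as a barrier of 54.4 kcal/mol at B3LYP-D3(BJ)/def2-SVP in the gas phase, in electronic energy, above the minimum at the reactant end of the path. Beside it, the calculation also gives a barrier of 52.1 kcal/mol at ωB97M-V/def2-TZVP//B3LYP-D3(BJ)/def2-SVP in the gas phase, in electronic energy, above the minimum at the reactant end of the path.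

Which of the two bonds at Si4 has come further at that saddle point? Si4-C3 is further along than Si4-N7 at the transition state. Do Si4-C3 and Si4-N7 change together or one after the other? Along the path Si4-N7 lags behind Si4-C3. Where does each reach the midpoint of its change? Si4-C3 reaches half of its change at 31% of the stretch of the path in which the bonds change, and Si4-N7 reaches half of its change at 55% of that stretch. Along the path the bonds change in one stage.

Turn once more to Si4 and its distances to C3 and N7. 100% of the way along the stretch of the path in which the bonds change, the electronic energy at B3LYP-D3(BJ)/def2-SVP in the gas phase lies 14.5 kcal/mol above the minimum at the reactant end of the path; Si4-N7 measures 1.81 Å (bond order 0.72), Si4-C3 measures 3.42 Å (0.03). The path goes on beyond the point at 100% of that stretch: the energy there is still 7.6 kcal/mol above the minimum at the product end of the path. The calculation gives a reaction energy of 6.9 kcal/mol at B3LYP-D3(BJ)/def2-SVP in the gas phase, in electronic energy, between the minima at the two ends of the path.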